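`COC(=O)[CH:3]=[N+:7]=[N-:2].CCS(=O)(=O)[C:5]#[N:6]`

Notes for later, drawing in front of me. An ester group sits on C3 of the diazo compound `COC(=O)[CH:3]=[N+:7]=[N-:2]`; C3 also carries one hydrogen and is double-bonded to N7, while N7 has the formal plus charge and the end nitrogen N2 the formal minus. The other reactant is the nitrile `CCS(=O)(=O)[C:5]#[N:6]`: C5 is triple-bonded to N6, and its other neighbour is the sulfur of an ethylsulfonyl group, with two oxygens and an ethyl chain on that sulfur. The whole step as drawn: `COC(=O)[CH:3]=[N+:7]=[N-:2].CCS(=O)(=O)[C:5]#[N:6]>>CCS(=O)(=O)[C:5]1=[N:6][N:2]=[N:7][C@@H:3]1C(=O)OC`.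

As drawn, from left to right, this step is a 1,3-dipolar cycloaddition of a diazo compound to a nitrile.

The product `CCS(=O)(=O)[C:5]1=[N:6][N:2]=[N:7][C@@H:3]1C(=O)OC` is a neutral five-membered ring, running C3, C5, N6, N2, N7 and back to C3. Two bonds are new on the product side: C3-C5, between the diazo carbon and the nitrile carbon, and N2-N6, between the end nitrogen of the diazo unit and the nitrile nitrogen. No bond between two atoms is lost outright. C3-N7 drops to a single bond, and C5-N6 drops from triple to a double bond. C3 ends up bonded to its hydrogen, the ester carbon, N7 and C5, and the drawing marks it as a stereocentre.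

By reaction energy is meant the difference between the separate, relaxed molecules of the two sides; electronic energies in the gas phase are used throughout; the geometries come from B3LYP-D3(BJ)/def2-SVP and stay the same at both levels. The reaction energy of this step is -5.5 kcal/mol at B3LYP/def2-SVP, -14.0 kcal/mol at B3LYP-D3(BJ)/def2-SVP, a shift of -8.5 kcal/mol. In this class, with 63 steps counted, the shift has its median at -6.5 kcal/mol; -8.5 kcal/mol to -5.0 kcal/mol holds eight of ten; this step is among those counted and lies at the lower end of that span. For a further step in this class, its reaction energy at B3LYP/def2-SVP less 6.5 kcal/mol stands for the one at B3LYP-D3(BJ)/def2-SVP, allowing 2.0 kcal/mol (how far the span above reaches from its median); the margin tells how well the one level can stand in for the other in this class, not how accurate either is. On this step: -5.5 kcal/mol less 6.5 kcal/mol gives -12.0 kcal/mol; the value computed at B3LYP-D3(BJ)/def2-SVP is -14.0 kcal/mol, 2.0 kcal/mol away, inside the margin.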